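Two groups stand out in the structures as drawn, `O=[C:5]=[CH:2]F.COC(=O)[CH:4]=[O:3]>>COC(=O)[C@@H:4]1[C@@H:2](F)[C:5](=O)[O:3]1`: a fluorine on C2 and a methyl ester group on C4. As drawn, from left to right, this step is a [2+2] cycloaddition of a ketene with a carbonyl compound to a beta-lactone. The ketene, `O=[C:5]=[CH:2]F`, has two adjacent double bonds: C2 is doubly bonded to C5, and C5 is doubly bonded to an unlabelled oxygen as well. C2 holds one fluorine and one hydrogen beside its double bond, and C5 carries no further substituent. The carbonyl partner, `COC(=O)[CH:4]=[O:3]`, is an aldehyde. Its carbon C4 bears one hydrogen, is doubly bonded to O3, and is joined by a single bond to the carbonyl carbon of the methyl ester group. This molecule therefore holds two carbonyl groups side by side, and the aldehyde pair, C4 and O3, is the one whose bonding changes in this step. Two new bonds form. C2-C4 forms between the fluorine-bearing carbon of the ketene and the aldehyde carbon. C5-O3 forms between the central ketene carbon and the aldehyde oxygen. C2-C5 drops to a single bond, and C4-O3 drops to a single bond. The product, `COC(=O)[C@@H:4]1[C@@H:2](F)[C:5](=O)[O:3]1`, contains a new four-membered ring made of one oxygen and three carbons. In it, O3 links C4 and C5, C5 bears a carbonyl oxygen outside the ring, C2 bears the fluorine and a hydrogen, and C4 bears the methyl ester group and a hydrogen. Both C2 and C4 are drawn with a defined configuration. Counted from the separated molecules: electronic energies, gas phase, geometries from B3LYP-D3(BJ)/def2-SVP throughout. This step's barrier reads 12.0 kcal/mol at M06-2X/def2-TZVP and 10.9 kcal/mol at ωB97M-V/def2-TZVP, a move by -1.1 kcal/mol. In its class, 357 steps computed alike, the same change comes to -0.9 kcal/mol in the median and to between -1.3 kcal/mol and 0.0 kcal/mol in eight of ten: this step lies inside that span. Add the class's median to a barrier at M06-2X/def2-TZVP: in eight of ten or more of these steps the sum lay within 0.9 kcal/mol of the barrier at ωB97M-V/def2-TZVP; on a next step of the class allow for as much. For this step the sum is 11.1 kcal/mol and the barrier at ωB97M-V/def2-TZVP 10.9 kcal/mol: 0.2 kcal/mol apart, within the allowance.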